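In `N#C[C:5]#[N+:1][O-:9].CO/[CH:7]=[CH:8]\C>>CO[C@H:7]1[O:9][N:1]=[C:5](C#N)[C@H:8]1C` two bonds have to be made, C5-C8 and O9-C7. C5-N1 drops to a double bond, and C8-C7 drops to a single bond. No atom is lost: every atom of the two reactants stands in the product, so the step is an addition.

One reactant is a nitrile oxide. Its chain runs from C5 through N1 to O9, with a triple bond between C5 and N1 and a single bond between N1 and O9. As drawn, N1 bears a formal positive charge and O9 a formal negative charge. C5 carries a cyano group, whose carbon-nitrogen triple bond is drawn unchanged on both sides of the arrow. The other reactant is an enol ether: C7 carries a methoxy group and one hydrogen, C8 carries a methyl group and one hydrogen, and the methoxy and methyl groups stand cis across the double bond between C7 and C8.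

The chain of three atoms adds across the pair C7 and C8 through its two ends, C5 and O9. N1 takes on no new neighbour: it stands bonded to C5 and O9 on both sides of the arrow. The labels fix which end meets which: C5 bonds to C8, the carbon with the methyl group, and O9 bonds to C7, the carbon with the methoxy group. As drawn, C7 in the product carries two oxygen atoms, O9 and the methoxy oxygen, and C5 carries N1, C8 and the cyano group. The product is a five-membered ring of O9, N1, C5, C8 and C7, with no formal charge on any atom, and C7 and C8 are stereocentres.

At the saddle point the reacting atoms form a ring of five atoms. How high is the barrier to this arrangement?

No structure was relaxed in a solvent: each number there rests on single points at the gas-phase geometries and is set against the gas phase; energies are electronic, at B3LYP-D3(BJ)/def2-SVP, the barrier counted from the complex of the two partners; 0.5 kcal/mol or less counts as about the same. For this step the calculation finds a barrier of 11.0 kcal/mol in the gas phase. For acetonitrile, the conductor-like model lowers the barrier by 0.9 kcal/mol; SMD lowers it by 0.4 kcal/mol: the second counts as about the same as in the gas phase. For toluene, the conductor-like model lowers the barrier by 0.5 kcal/mol; SMD raises it by 0.3 kcal/mol: both count as about the same as in the gas phase. In the conductor-like model the barrier comes out about the same in acetonitrile and in toluene: 0.4 kcal/mol apart. By charge is meant the IAO charge. The labelled atoms are C5, N1 and O9 of the nitrile oxide unit and C7 and C8 of the enol ether unit, and at them C5-C8 forms, O9-C7 forms, C5-N1 drops to a double bond and C8-C7 drops to a single bond. At the transition state the labelled atoms bear about as much charge, signs aside, as at the reactant end of the path. In every 100 steps computed alike whose labelled atoms bear about as much charge, signs aside, at the transition state, acetonitrile in the conductor-like model lowers the barrier in 51, raises it in 16 and leaves it about the same in 33: this step belongs to the 51 with the lower barrier; in SMD acetonitrile leaves this step's barrier about the same.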